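`C[CH:2]=[CH2:3].O[CH:6]1O[CH:4]1[OH:9]`

Two bonds have to be made and two have to be broken. H9-C2 forms and C6-C3 forms, while O9-H9 breaks and C6-C4 breaks. The partners are propene, `C[CH:2]=[CH2:3]`, and a three-membered ring of two carbons and one oxygen in which each carbon carries a hydroxyl group, `O[CH:6]1O[CH:4]1[OH:9]`. In the drawn structures C2-C3 drops to a single bond and C4-O9 rises to a double bond. The ring carbon C6 passes to the methylene end C3 of the alkene, the hydroxyl hydrogen H9 passes to C2, and C4 stays bound to the former ring oxygen as a formyl group. The product is the open-chain `C[CH2:2][CH2:3][CH:6](O)O[CH:4]=[O:9]`. At the saddle point the reacting atoms H9, C2, C3, C6, C4 and O9 form a ring of six atoms.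

The saddle point and the minima on both sides were optimised at B3LYP-D3(BJ)/def2-SVP; every other level treated below is a single point on those structures. What remains open is a matter of numbers. How does the barrier of this one step differ once the energy is evaluated at another level, and in which direction?

As a convention for what comes next, energies are given in electronic energy at B3LYP-D3(BJ)/def2-SVP in the gas phase, unless something else is named, and a barrier is counted from the separated molecules. The shifts are taken before the barriers themselves. For the level with the same basis set, going from B3LYP-D3(BJ)/def2-SVP to B3LYP/def2-SVP//B3LYP-D3(BJ)/def2-SVP, in electronic energy in the gas phase, raises the barrier, counted from the separated molecules, by 5.7 kcal/mol. For the remaining level, going from B3LYP-D3(BJ)/def2-SVP to ωB97M-V/def2-TZVP//B3LYP-D3(BJ)/def2-SVP, in electronic energy in the gas phase, raises the barrier, counted from the separated molecules, by 9.4 kcal/mol.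

How high, then, does the saddle point stand in each case? With the levels in the same sequence, the barrier in electronic energy above the separated molecules in the gas phase, always with the saddle point and the minima on both sides as optimised at B3LYP-D3(BJ)/def2-SVP, comes to 38.9 kcal/mol at B3LYP-D3(BJ)/def2-SVP, 44.5 kcal/mol at B3LYP/def2-SVP and 48.3 kcal/mol at ωB97M-V/def2-TZVP.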